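`CO/[CH:6]=[CH:2]/[CH:7]=[CH2:5].N#C[CH:9]=[CH2:3]`

Look at the ring of six reacting atoms in which the bonds change: C5, C7, C2, C6, C9 and C3. The diene `[CH2:5]=[CH:7]/[CH:2]=[CH:6]/OC` brings four of them, C5, C7, C2 and C6, and C6 carries the methoxy group. The alkene brings the other two, C3 and C9. In the cyano member the alkene is `[CH2:3]=[CH:9]C#N`; in the dimethylcarbamoyl member it is `[CH2:3]=[CH:9]C(=O)N(C)C`. The diene is the same in both, and the one change is the group on C9.

Where does that group sit relative to the reacting atoms? Directly on one of them: C9 gains a new bond, C6-C9. The other new bond, C5-C3, forms at C3, the neighbour of C9. In the same step C7-C2 rises to a double bond, while C5-C7, C2-C6 and C3-C9 each drop to a single bond.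

So what is open? What does the change of group do to the barrier? Which new bond has come further at each transition state? And where does each reaction end?

You need a convention for the energies: unless something else is named, an energy here is an electronic energy at ωB97M-V/def2-TZVP on geometries from B3LYP-D3(BJ)/def2-SVP in the gas phase, and a barrier is counted from the separated molecules. How high are the barriers, then? In the calculation, from the dimethylcarbamoyl member to the cyano member the barrier in electronic energy above the separated molecules at ωB97M-V/def2-TZVP//B3LYP-D3(BJ)/def2-SVP in the gas phase goes up by 2.2 kcal/mol, from 14.9 kcal/mol to 17.1 kcal/mol.

Now go to the transition states. Your eye belongs on C6-C9, the new bond at the atom carrying the group, and then on C5-C3, the new bond at its neighbour. To judge how far a bond has come, you need one more convention: the bond orders are of Wiberg's kind, in the IAO basis, at B3LYP-D3(BJ)/def2-SVP. What do you find with the cyano group on C9? Here, at the transition state of the cyano member, C6-C9 is less advanced than C5-C3. And with the dimethylcarbamoyl group? Here, at the transition state of the dimethylcarbamoyl member, C5-C3 is further along than C6-C9.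

How do the two members compare, bond by bond? The two members are about the same in the mean share of their change in bond order that the two forming bonds have made, the share of its change in bond order that C5-C3 has made, the share of its change in bond order that C6-C9 has made and the synchronicity, all at the transition state. And where on the path do the saddle points stand? The transition state is early in both members.

Now the end of the path. Each reaction closes a six-membered ring, giving `CO[C@H]1C=CCC[C@H]1C#N` in the cyano member and `CO[C@H]1C=CCC[C@H]1C(=O)N(C)C` in the dimethylcarbamoyl member. What energy goes with that? The reaction energy in electronic energy between the separate, relaxed molecules of the two sides at ωB97M-V/def2-TZVP//B3LYP-D3(BJ)/def2-SVP in the gas phase for the dimethylcarbamoyl member, -42.0 kcal/mol, and that for the cyano member, -42.5 kcal/mol, are about the same.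

Finally, look at the two barriers once more: the barrier in electronic energy above the separated molecules at B3LYP-D3(BJ)/def2-SVP in the gas phase for the dimethylcarbamoyl member, 7.4 kcal/mol, is lower than that for the cyano member, 9.8 kcal/mol.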